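`CC[c:6]1o[cH:1][cH:5][cH:2]1.C[N:9]=[O:8]>>CC[C@:6]12O[C@H:1]([CH:5]=[CH:2]1)[O:8][N:9]2C`

`CO[c:6]1o[cH:1][cH:5][cH:2]1.C[N:9]=[O:8]>>CO[C@:6]12O[C@H:1]([CH:5]=[CH:2]1)[O:8][N:9]2C`

Each of the two reactions drawn here, read from left to right, is a hetero-Diels-Alder reaction of a diene with a heterodienophile.

One group differs between the two drawings: the ethyl member has an ethyl group on C6, and the methoxy member has a methoxy group there, bound to C6 through its oxygen. Everything else matches atom for atom. Each diene is a furan, a five-membered ring of C6, C2, C5, C1 and one ring oxygen, drawn with double bonds C6-C2 and C5-C1. C1, C2 and C5 each carry a hydrogen. The heterodienophile in both is nitrosomethane: N9 double-bonded to O8, with a methyl group on N9. Two bonds form in both members, C6-N9 and C1-O8, and no bond breaks. C6-C2 and C5-C1 drop to single bonds, C2-C5 rises to a double bond, and N9-O8 drops to a single bond. Note for later: the varied group sits directly on C6, an atom that gains a bond, while C1 at the other end of the diene carries only its hydrogen. Each product is bicyclic: a six-membered ring of C6, N9, O8, C1, C5 and C2, with the former furan oxygen bridging C6 and C1. In it, C6 carries the ring oxygen, N9, C2 and the ethyl or methoxy group.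

Each structure is the one optimised at B3LYP-D3(BJ)/def2-SVP, whatever the level of its energy; every barrier below is an electronic energy in the gas phase; either member's barrier starts from the separated molecules; at 1.0 kcal/mol or less a gap counts as too close to call. Each member's transition state is the exo one; the endo paths are not compared here.

At M06-2X/def2-TZVP the barrier is 22.9 kcal/mol for the ethyl member and 21.2 kcal/mol for the methoxy member: the methoxy member has the lower one, by 1.7 kcal/mol.

For the ethyl member the barrier at ωB97M-V/def2-TZVP is 22.1 kcal/mol, for the methoxy member it is 20.2 kcal/mol: the two lie 1.9 kcal/mol apart, and the methoxy member has the lower barrier.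

The barriers move by -0.8 kcal/mol for the ethyl member and by -1.0 kcal/mol for the methoxy member between M06-2X/def2-TZVP and ωB97M-V/def2-TZVP; the gap, the methoxy member's barrier less the ethyl member's, goes from -1.7 kcal/mol to -1.9 kcal/mol: a move of 0.2 kcal/mol.

Across 527 counted pairs of 530 reactions in this class, barriers move by 0.5 kcal/mol in the median, gaps by 0.2 kcal/mol, each taken without its sign; in eight of ten pairs the gap moves by 0.4 kcal/mol at most; 379 of the pairs have a gap that is called at M06-2X/def2-TZVP: at ωB97M-V/def2-TZVP the order is kept in 361 of these, turned round in none and too close to call in 18; this pair is one of those counted.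

With a further pair of the class in view, the gap at M06-2X/def2-TZVP carries over to ωB97M-V/def2-TZVP as it is, within 0.4 kcal/mol in eight cases of ten; a single barrier is another matter: its median move, 0.5 kcal/mol, is at least twice the gap's, 0.2 kcal/mol; how true either level is lies outside these numbers.

For this pair the gap's move is 0.2 kcal/mol: within the 0.4 kcal/mol of eight in ten; the methoxy member has the lower barrier at M06-2X/def2-TZVP and at ωB97M-V/def2-TZVP alike: the order holds.

How often such an estimate holds was counted on some computed cases of the class; for further cases it may hold less often.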